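`C/[N:7]=[CH:1]/[CH:3]=[C:6](/C)[O:8][C:2](C)=O>>C[N:7](/[CH:1]=[CH:3]\[C:6](C)=[O:8])[C:2](C)=O`

`C/[N:7]=[C:1](c1ccoc1)/[CH:3]=[C:6](/C)[O:8][C:2](C)=O>>C[N:7](/[C:1](c1ccoc1)=[CH:3]\[C:6](C)=[O:8])[C:2](C)=O`

The two reactions shown share their class: either one, taken from left to right as drawn, is a 1,5-shift of an acyl group from oxygen to nitrogen.

Both the hydrogen member and the 3-furyl member contain the same five-atom chain, N7, C1, C3, C6 and O8, and the same acetyl group, whose carbonyl carbon is C2. On the left-hand side of each reaction stands one open-chain molecule: N7 carries a methyl group and is double-bonded to C1, C1 is single-bonded to C3, C3 is double-bonded to C6, and C6 carries a methyl group and O8, which in turn carries the acetyl group. On the right-hand side stands one isomeric molecule: N7 carries both the methyl group and the acetyl group, and O8 is the carbonyl oxygen of a ketone at C6. The new bond on the right-hand side is N7-C2, and O8-C2 is lost. N7-C1 and C3-C6 each drop to a single bond; C1-C3 and C6-O8 each rise to a double bond. The one group changed between the members is the substituent on C1: a hydrogen atom in the hydrogen member, and in the 3-furyl member a five-membered ring with one oxygen atom, bonded to C1 through a ring carbon. It sits on C1 on both sides of each reaction. C1 is itself an atom of two changing bonds, N7-C1 and C1-C3, and stands next to N7, an atom of the new bond. On the left-hand side, C3, C6 and O8 stand between C1 and C2; on the right-hand side, N7 alone does.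

The reaction energies compared are electronic ones, from the single level B3LYP-D3(BJ)/def2-SVP; a reaction energy is, for both members, the difference between the reactant and the product, each at its lowest located minimum, left-hand side subtracted from right-hand side; reaction energies are ranked with their signs, the more negative being the lower, and not ranked at 1.0 kcal/mol or less apart; the four numbers rest on the structures optimised in the gas phase.

For the reaction energy in the gas phase the calculation returns -9.5 kcal/mol for the hydrogen member and -12.8 kcal/mol for the 3-furyl member; the 3-furyl member's reaction energy is the lower of the two, by 3.3 kcal/mol.

Taken in a conductor-like polarizable continuum model of toluene, the reaction energy is -10.4 kcal/mol in the hydrogen member's case and -14.2 kcal/mol in the 3-furyl member's; the two differ by 3.8 kcal/mol, with the 3-furyl member the lower.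

The 3-furyl member's reaction energy less the hydrogen member's equals the energy of an exchange on paper, in which the 3-furyl member's reaction runs forwards and the hydrogen member's backwards.

Between the gas phase and the conductor-like model of toluene the shifts in reaction energy are -0.9 kcal/mol for the hydrogen member, -1.4 kcal/mol for the 3-furyl member; the difference reads -3.3 kcal/mol in the gas phase and -3.8 kcal/mol in the conductor-like model of toluene and so changes by 0.5 kcal/mol.

Within the class (168 counted pairs from 147 reactions), one reaction energy shifts by 1.0 kcal/mol and a pair's difference by 0.6 kcal/mol (median sizes); in eight pairs out of ten the difference changes by 1.2 kcal/mol at most; of 107 pairs with a lower member in the gas phase, that member is still the lower in the conductor-like model of toluene in 95, the other one in none, and the call is too close in 12; that count includes this pair.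

For one more pair from the class, no correction is applied: the difference in the gas phase is taken over in the conductor-like model of toluene, and eight times out of ten that misses by 1.2 kcal/mol or less; of the 107 ranked pairs the ranking survives in 95; single reaction energies are shifted more, but less than twice as much: 1.0 kcal/mol against 0.6 kcal/mol in the median; the accuracy of the continuum model is not what these counts test.

This pair's own difference changes by 0.5 kcal/mol between the two settings, within the rule's 1.2 kcal/mol; the 3-furyl member stays the lower member, in the gas phase and in the conductor-like model of toluene.

How often such an estimate holds was counted on some computed cases of the class; for further cases it may hold less often.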